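How do I think through this step, from the drawing to the barrier: `CC(C)C[C:6](=[CH2:9])[CH2:5][O:8][C:1](C)=[S:7]>>CC(C)C[C:6]([CH2:9][S:7][C:1](C)=[O:8])=[CH2:5]`?

Begin with what is attached to what. C1 carries a methyl group, a double bond to S7 and a single bond to O8. O8 is joined to C5, a methylene carbon, and C5 is joined to C6. C6 carries the isobutyl group and a double bond to C9, a methylene end.

Now compare the product side. The new bond is S7-C9, and O8-C5 breaks. C1-O8 rises to a double bond and S7-C1 drops to a single bond. C5-C6 rises to a double bond and C6-C9 drops to a single bond.

The step drawn here, read from left to right, is a concerted [3,3] rearrangement of an O-allylic thiono compound to the S-allylic thiolo compound.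

What does the saddle point look like? Its reacting atoms form a ring of six atoms, in a chair. For scale, the calculation has O8-C5 measuring 1.44 Å at the reactant end of the path and S7-C9 measuring 1.84 Å at the product end of the path. The optimised saddle point has lengths of 2.61 Å for S7-C9 and 1.90 Å for O8-C5 at the transition state.

Next, how far has each bond come? Here by bond order is meant the Wiberg bond order in the IAO basis, by charge the IAO charge. In the calculation, S7-C9 stands at 28% of its change in bond order at the transition state, and O8-C5 stands at 52% of its change in bond order. O8-C5 is further along than S7-C9 at the transition state.

What happens to the charge on O8 as its bond to C5 weakens? That atom carries -0.30 e on O8 at the reactant end of the path and -0.40 e on O8 at the transition state.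

Where does the saddle point lie between reactant and product? The two forming and breaking bonds have made 40% of their change in bond order on average, and the transition state is early. Does anything intervene along the way? The path runs in one stage.

How high is the barrier, and where does the step end? For the energies, what follows is free energy (harmonic, 1 M) at B3LYP-D3(BJ)/def2-SVP in the gas phase wherever nothing else is named, with each barrier counted from the reactant at its lowest located minimum. In the calculation, keeping the structures of the saddle point and of the minima on both sides as B3LYP-D3(BJ)/def2-SVP gave them, the barrier in free energy (harmonic, 1 M) above the reactant at its lowest located minimum in the gas phase is 29.2 kcal/mol at B3LYP-D3(BJ)/def2-SVP, 27.7 kcal/mol at B3LYP-D3(BJ)/def2-TZVP, 35.8 kcal/mol at M06-2X/6-31G(d) and 33.8 kcal/mol at ωB97X-D/6-311+G(d,p). The step ends with a reaction energy of -12.8 kcal/mol at B3LYP-D3(BJ)/def2-SVP in the gas phase, in free energy (harmonic, 1 M), between the reactant and the product, each at its lowest located minimum.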